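Question: how high is the barrier of the step below, and what different numbers can its one saddle point carry?

The step as drawn is `[O-:1][c:4]1c(cc(/C=C/C(=O)c2occc2)cc1C)/C=N/c1nccs1.C[CH2:9][Br:3]>>C(/c1[c:4](c(cc(/C=C/C(=O)c2occc2)c1)C)[O:1][CH2:9]C)=N\c1sccn1.[Br-:3]`. In the substrate O1 carries the negative charge and sits on ring carbon C4, whose two ring neighbours bear a methyl group and the imine group. In the bromoethane C9 is the methylene carbon, bonded to a methyl group and to Br3. As drawn, O1-C9 forms and C9-Br3 breaks, giving bromide. In kind, the step is a displacement of halide from an alkyl halide by an aryloxide.

How high does the saddle point stand, what happens to that figure when the kind of energy changes, and what happens when the zero of the count moves?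

For the first figure, barriers count from the separate molecules, as gas-phase electronic energy, unless noted. OrbMol v2 (a neural network potential) supplied energies and coordinates. This step has a barrier that comes to 12.5 kcal/mol above the separated molecules, in electronic energy. The path was traced from one starting conformer.

Now the kind of energy. The next kind here is free energy, with low modes after Grimme. In that treatment each vibration's entropy lies between that of a harmonic oscillator and that of a free rotor, the softer vibrations nearer the rotor, while zero-point energy and enthalpy stay harmonic. With it this step has a barrier that comes to 25.6 kcal/mol above the isolated molecules, in free energy (Grimme's treatment of low modes, at 298 K and 1 atm). The barrier counted from the isolated molecules climbs by 13.1 kcal/mol once free energy is used instead of electronic energy.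

Now the zero of the count. The step also has a barrier that comes to 21.5 kcal/mol above the complex of the two partners, in electronic energy. From the complex of the two partners the electronic barrier is 9.0 kcal/mol higher than from the isolated molecules. The same saddle point also has a barrier that comes to 22.3 kcal/mol above the partners' complex, in free energy. The potential imitates ωB97M-V with def2-TZVPD.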